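What the forecaster had in front of it was the drawn step, `C[O:8][N:5](O)[CH:6](C)[CH3:7]>>C[O:8][C@@H:6](C)[N:5](O)[CH3:7]`, with the list of bonds that change; what it lacked was every number of the calculation. The drawing settles some things. In the reactant N5 carries the methoxy oxygen O8, a hydroxyl group and C6, and C6 carries its hydrogen and two methyl groups, one of them C7. In the product N5 carries C7, the hydroxyl group and C6, while C6 carries O8, its hydrogen and one methyl group. C6-C7 breaks, N5-O8 breaks, C7-N5 forms and C6-O8 forms, while N5 and C6 stay joined. The reacting atoms make a ring of four atoms at the transition state. Three things stay hidden in the drawing: how high the climb is, how long the changing bonds are at the saddle point, and where on the path that saddle point lies.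

On height, the forecaster reasoned that an exchange of two groups across one bond is orbital-forbidden in its simplest concerted form. The climb should therefore exceed what a polar shift of one group would cost. The forecaster judged that several features should moderate this cost. The weak nitrogen-oxygen bond should cost little to break. Lone pairs on the hydroxyl group and the methoxy oxygen should stabilize positive character at nitrogen, and the arriving oxygen should do the same at C6. The methyl group C7 was expected to be a poor migrating group, and its carbon-carbon bond should carry the main cost. The forecaster concluded that one figure should capture this balance. For C6-C7 the forecaster pictured a migrating methyl bridged between two centres, with both partial bonds of like length. The forecaster reasoned that N5-O8 should start long and weak and should be stretched toward cleavage. With two bonds partly broken and two partly formed in a symmetric-looking cyclic array, the transition state should sit near the middle of the path.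

Before any height means anything, the saddle point itself has to exist. The optimised structure has a single imaginary frequency of 930i cm-1, and the path has a single stage.

Now the height, and for that the terms must be fixed: unless something else is named, an energy here is an electronic energy at ωB97M-V/def2-TZVP on geometries from B3LYP-D3(BJ)/def2-SVP in the gas phase, and a barrier is counted from the minimum at the reactant end of the path. How much does the answer depend on the method chosen? With the saddle point and the minima on both sides kept as optimised at B3LYP-D3(BJ)/def2-SVP, the barrier in electronic energy above the minimum at the reactant end of the path in the gas phase comes to 86.7 kcal/mol at B3LYP-D3(BJ)/def2-SVP, 96.0 kcal/mol at M06-2X/def2-TZVP and 94.4 kcal/mol at ωB97M-V/def2-TZVP. The blind forecast of 52.0 kcal/mol for the barrier in electronic energy above the minimum at the reactant end of the path at ωB97M-V/def2-TZVP//B3LYP-D3(BJ)/def2-SVP in the gas phase was 42.4 kcal/mol too low.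

What separates the two ends of the path? The step comes with a -18.9 kcal/mol reaction energy in electronic energy between the minima at the two ends of the path at ωB97M-V/def2-TZVP//B3LYP-D3(BJ)/def2-SVP in the gas phase.

Then the lengths, beginning with the carbon-carbon bond that has to open. The reactant holds a C6-C7 distance of 1.53 Å at the reactant end of the path, and the saddle point holds a C6-C7 distance of 2.10 Å at the transition state. The forecast of 2.10 Å for C6-C7 was exactly right, which counts as a hit.

What of the nitrogen-oxygen bond? Here the path starts from an N5-O8 distance of 1.41 Å at the reactant end of the path and reaches an N5-O8 distance of 2.17 Å at the transition state. The forecast of 1.95 Å for N5-O8 was 0.22 Å too short.

The two forming bonds complete the geometry. The saddle point holds a C7-N5 distance of 2.19 Å and a C6-O8 distance of 2.04 Å. The path ends with a C7-N5 distance of 1.45 Å at the product end of the path and a C6-O8 distance of 1.42 Å.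

Lengths from different bonds are hard to set on one scale, and the last question needs a measure of its own: by bond order is meant the Wiberg bond order in the IAO basis, by charge the IAO charge, at B3LYP-D3(BJ)/def2-SVP. How much has each bond changed at the saddle point? Of the forming pair, the bond order of C7-N5 at the transition state, 0.30, and that of C6-O8, 0.26, are about the same, and of the breaking pair, the bond order of C6-C7 at the transition state, 0.36, is larger than that of N5-O8, 0.25. Set against the product, C7-N5 has covered 29% of the way to its product bond order at the transition state, and C6-O8 has covered 27% of the way to its product bond order. For the breaking pair, C6-C7 has covered 65% of the way to its product bond order, and N5-O8 has covered 78% of the way to its product bond order. Over all four, on average the four forming and breaking bonds stand at 50% of their change in bond order, and the structure has a synchronicity of 0.71 at the transition state. That leaves the position of the saddle point itself: the blind forecast that the transition state would be central holds: the transition state is central.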